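`N#CC[N:7]=[N+:3]=[N-:9].C[C:1]#[C:5]c1cc(F)cc(F)c1`

Two bonds have to be made in this step, N7-C5 and N9-C1, and no bond is drawn as breaking. The whole step, with its reacting atoms labelled, is `N#CC[N:7]=[N+:3]=[N-:9].C[C:1]#[C:5]c1cc(F)cc(F)c1>>C[c:1]1[n:9][n:3][n:7](CC#N)[c:5]1-c1cc(F)cc(F)c1`. As drawn, from left to right, this step is a 1,3-dipolar cycloaddition of an azide to an alkyne. The azide `N#CC[N:7]=[N+:3]=[N-:9]` is a chain of three nitrogen atoms: N7 carries the methylene group with the cyano group, N3 in the middle has the formal positive charge, and N9 at the end has the formal negative charge. The alkyne `C[C:1]#[C:5]c1cc(F)cc(F)c1` has a triple bond between C1, which carries the methyl group, and C5, which carries a phenyl ring with two fluorine atoms. N7 has to reach C5 and N9 has to reach C1, so the nitrogen chain and the two alkyne carbons close a ring. The product `Cc1nnn(CC#N)c1-c1cc(F)cc(F)c1` holds a five-membered ring of three nitrogen atoms and two carbon atoms. In it the formal charges of the azide are gone, and the methyl group, the phenyl ring and the methylene group stay on the atoms that carried them. The cyano group and the two carbon-fluorine bonds are drawn alike on both sides.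

Throughout, energies are given in electronic energy at B3LYP-D3(BJ)/def2-SVP in the gas phase and a barrier is counted from the complex of the two partners, unless something else is named. For the bonds, the bond orders are of Wiberg's kind, in the IAO basis. The atom pairs to look at are N7 with C5 and N9 with C1. The point at 2% of the stretch of the path in which the bonds change has an electronic energy at B3LYP-D3(BJ)/def2-SVP in the gas phase of 15.0 kcal/mol above the complex of the two partners, with 2.49 Å for N7-C5 (bond order 0.06), 2.47 Å for N9-C1 (0.08). Where does the transition state lie? The transition state lies at 28% of the stretch of the path in which the bonds change. How high does the energy stand at that place? The climb to it comes out as a barrier of 21.3 kcal/mol at B3LYP-D3(BJ)/def2-SVP in the gas phase, in electronic energy, above the complex of the two partners. Beside it stands a barrier of 24.8 kcal/mol at ωB97M-V/def2-TZVP//B3LYP-D3(BJ)/def2-SVP in the gas phase, in electronic energy, above the complex of the two partners. How far have the two forming bonds come there in bond order? The two forming bonds have made 22% of their change in bond order at the transition state, on average: by that measure (under 40% early, over 60% late) it is early; where it lies on the way, in per cent of the stretch, is another measure. The path has a single stage.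

The pair N7 with C5 and the pair N9 with C1 come up again at a second point of the stretch. The point at 50% of the stretch of the path in which the bonds change has an electronic energy at B3LYP-D3(BJ)/def2-SVP in the gas phase of 13.3 kcal/mol above the complex of the two partners, with 2.03 Å for N7-C5 (bond order 0.50), 1.85 Å for N9-C1 (0.65). From the point at 50% of that stretch the energy has 76.6 kcal/mol yet to fall to the minimum at the product end of the path. The calculation gives a -63.3 kcal/mol reaction energy at B3LYP-D3(BJ)/def2-SVP in the gas phase, in electronic energy, between the minima at the two ends of the path.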